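`CC(C)O/[CH:4]=[CH:1]\[CH2:8][O:7][C:9]#[N:2]>>CC(C)O[C@@H:4]([CH:1]=[CH2:8])[N:2]=[C:9]=[O:7]`

`N#Cc1ccc(/[CH:4]=[CH:1]\[CH2:8][O:7][C:9]#[N:2])cc1>>N#Cc1ccc([C@@H:4]([N:2]=[C:9]=[O:7])[CH:1]=[CH2:8])cc1`

The two reactions shown share their class: either one, taken from left to right as drawn, is a [3,3]-sigmatropic rearrangement of an allylic cyanate or thiocyanate to an isocyanate or isothiocyanate.

Common to the isopropoxy member and the 4-cyanophenyl member is the labelled chain on the left-hand side: C4 is doubly bonded to C1, C1 is joined to the methylene carbon C8, and C8 carries O7 of a cyanate group, in which O7 is joined to C9 and C9 is triply bonded to the terminal nitrogen N2. On the right-hand side of each reaction stands an isocyanate, with C9 as its central carbon and N2 as its link to C4. In both members, N2-C4 is a new bond on the right-hand side, and O7-C8 is gone. C1-C4 drops to a single bond, and C8-C1 rises to a double bond, which makes C8 a methylene end. N2-C9 drops to a double bond, and C9-O7 rises to a double bond. The one group that is changed is the substituent on C4: an isopropoxy group, bound through its oxygen, in the isopropoxy member, and a 4-cyanophenyl group, bound through a ring carbon, in the 4-cyanophenyl member. On both sides of each reaction, this group sits on C4, an atom whose bonds change.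

The four reaction energies are electronic energies, computed for the gas phase; lower means further towards the negative; at 1.0 kcal/mol or less apart, two reaction energies are too close to call; either member's reaction energy is a difference between the reactant and the product, each at its lowest located minimum: right-hand side less left-hand side; the same structures, those optimised at B3LYP-D3(BJ)/def2-SVP, are used at both levels.

At B3LYP/def2-SVP, -25.0 kcal/mol is computed as the reaction energy of the isopropoxy member, -28.0 kcal/mol as that of the 4-cyanophenyl member; the 4-cyanophenyl member's reaction energy is the lower of the two, by 3.0 kcal/mol.

For the reaction energy at B3LYP-D3(BJ)/def2-SVP the calculation returns -25.0 kcal/mol for the isopropoxy member and -27.8 kcal/mol for the 4-cyanophenyl member: the 4-cyanophenyl member is lower in reaction energy by 2.8 kcal/mol.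

The difference, the 4-cyanophenyl member's reaction energy less the isopropoxy member's, is what a formal exchange would cost or give: the 4-cyanophenyl member's reaction forwards together with the isopropoxy member's backwards.

On going from B3LYP/def2-SVP to B3LYP-D3(BJ)/def2-SVP the reaction energy of the isopropoxy member shifts by 0.0 kcal/mol, the one of the 4-cyanophenyl member by +0.2 kcal/mol; that takes the difference from -3.0 kcal/mol to -2.8 kcal/mol: a change of 0.2 kcal/mol.

Within the class (206 counted pairs from 148 reactions), one reaction energy shifts by 1.0 kcal/mol and a pair's difference by 0.7 kcal/mol (median sizes); in eight pairs out of ten the difference changes by 1.4 kcal/mol at most; 144 pairs can be ranked at B3LYP/def2-SVP, and at B3LYP-D3(BJ)/def2-SVP the ranking is unchanged in 125, reversed in none and lost, as too close, in 19; this pair was itself counted.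

On a further pair from this class, the difference at B3LYP-D3(BJ)/def2-SVP can be put equal to the one at B3LYP/def2-SVP, a rule that is off by 1.4 kcal/mol or less eight times out of ten; the ranking is kept in 125 of 144 ranked pairs; one reaction energy alone shifts by 1.0 kcal/mol in the median, more than the 0.7 kcal/mol of a difference but short of double; what is measured is the change of level, not the error of either level.

In this pair the difference changes by 0.2 kcal/mol, within the rule's 1.4 kcal/mol; and the 4-cyanophenyl member keeps the lower reaction energy from B3LYP/def2-SVP to B3LYP-D3(BJ)/def2-SVP.

How often such an estimate holds was counted on some computed cases of the class; for further cases it may hold less often.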